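How high is the barrier of this cycloaddition step, and from which starting point is it counted?

In `[cH:2]1[cH:6][n:4][n:3][cH:1][n:11]1.CCS[CH:5]=[CH2:8]>>CCS[C@H:5]1[C@@H:6]2[CH:2]=[N:11][C@@H:1]([N:3]=[N:4]2)[CH2:8]1` the ethylthio group sits on C5, and C8 next to it is the terminal methylene carbon. The six-membered ring holds three nitrogens. Its carbon C1 stands between N3 and N11, and its carbon C6 has N4 and C2 as neighbours. C6-C5 forms and C1-C8 forms. N4-N3 rises to a double bond, C2-N11 rises to a double bond, and C5-C8 drops to a single bond. The step drawn here, read from left to right, is a Diels-Alder reaction of an azine with an alkene or allene.

The forecaster reasoned that three nitrogens leave the ring electron-poor. It reasoned that the sulfur lone pair should push density onto C8. The forecaster judged C1 to be the most electrophilic ring carbon. That polarisation should lower the barrier relative to an unactivated alkene. The forecaster expected the ring's lost stabilisation and the pyramidalising of two alkene carbons to work against that. The forecaster reasoned that two strong new bonds replacing two pi bonds should leave the adduct below the partners. It expected the lost conjugation to temper that gain.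

What follows is electronic energy at ωB97M-V/def2-TZVP on geometries from B3LYP-D3(BJ)/def2-SVP in the gas phase, with each barrier counted from the separated molecules, wherever nothing else is named. The calculation gives a barrier of 21.6 kcal/mol at ωB97M-V/def2-TZVP//B3LYP-D3(BJ)/def2-SVP in the gas phase, in electronic energy, above the separated molecules. On the height of this saddle point, the blind forecast of 22.0 kcal/mol for the barrier in electronic energy above the separated molecules at ωB97M-V/def2-TZVP//B3LYP-D3(BJ)/def2-SVP in the gas phase proved 0.4 kcal/mol too high, which counts as a hit.

The separated molecules are one possible zero, and the complex of the two partners is another. Counted from that complex, the same saddle point stands at a barrier of 27.1 kcal/mol at ωB97M-V/def2-TZVP//B3LYP-D3(BJ)/def2-SVP in the gas phase, in electronic energy, above the complex of the two partners. Counted from the complex of the two partners the barrier in electronic energy at B3LYP-D3(BJ)/def2-SVP in the gas phase is 7.9 kcal/mol higher than counted from the separated molecules. One caution: in a basis of this size each partner borrows the other's basis functions once the two are close, which lowers the complex and the transition state by a few kcal/mol against the separated molecules (basis-set superposition).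

The next question is the level of theory, with the geometries left as they stand. Across the methods, with the saddle point and the minima on both sides kept as optimised at B3LYP-D3(BJ)/def2-SVP, the barrier in electronic energy above the separated molecules in the gas phase comes to 16.7 kcal/mol at B3LYP-D3(BJ)/def2-SVP, 21.4 kcal/mol at M06-2X/def2-TZVP, 21.3 kcal/mol at ωB97X-D/6-311+G(d,p), 23.7 kcal/mol at ωB97X-D/def2-TZVP and 21.6 kcal/mol at ωB97M-V/def2-TZVP. Set against B3LYP-D3(BJ)/def2-SVP, M06-2X/def2-TZVP//B3LYP-D3(BJ)/def2-SVP raises the barrier, counted from the separated molecules, by 4.7 kcal/mol; both barriers are in electronic energy in the gas phase. Next in the row, set against B3LYP-D3(BJ)/def2-SVP, ωB97X-D/6-311+G(d,p)//B3LYP-D3(BJ)/def2-SVP raises the barrier, counted from the separated molecules, by 4.6 kcal/mol; both barriers are in electronic energy in the gas phase. The third comparison reads the same way in form: set against B3LYP-D3(BJ)/def2-SVP, ωB97X-D/def2-TZVP//B3LYP-D3(BJ)/def2-SVP raises the barrier, counted from the separated molecules, by 7.0 kcal/mol; both barriers are in electronic energy in the gas phase.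

Continuum solvent comes last. For acetonitrile, at B3LYP-D3(BJ)/def2-SVP, in electronic energy, a conductor-like polarizable continuum model of acetonitrile in place of the gas phase moves the barrier, counted from the separated molecules, by 0.5 kcal/mol: the two values count as about the same; at B3LYP-D3(BJ)/def2-SVP, in electronic energy, the SMD (solvation model based on density) continuum model of acetonitrile in place of the gas phase moves the barrier, counted from the separated molecules, by 1.0 kcal/mol: the two values count as about the same. For toluene, at B3LYP-D3(BJ)/def2-SVP, in electronic energy, a conductor-like polarizable continuum model of toluene in place of the gas phase moves the barrier, counted from the separated molecules, by 0.3 kcal/mol: the two values count as about the same; at B3LYP-D3(BJ)/def2-SVP, in electronic energy, the SMD (solvation model based on density) continuum model of toluene in place of the gas phase raises the barrier, counted from the separated molecules, by 1.5 kcal/mol.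

The step leads to the bridged adduct `CCS[C@@H]1C[C@H]2N=C[C@@H]1N=N2`, which still holds its azo bridge. The step has a reaction energy of -16.2 kcal/mol at ωB97M-V/def2-TZVP//B3LYP-D3(BJ)/def2-SVP in the gas phase, in electronic energy, between the separate, relaxed molecules of the two sides. The blind forecast of -18.0 kcal/mol for the reaction energy in electronic energy between the separate, relaxed molecules of the two sides at ωB97M-V/def2-TZVP//B3LYP-D3(BJ)/def2-SVP in the gas phase proved 1.8 kcal/mol too low, which counts as a hit. The path has a reaction energy of -10.4 kcal/mol at ωB97M-V/def2-TZVP//B3LYP-D3(BJ)/def2-SVP in the gas phase, in electronic energy, between the minima at the two ends of the path. The same path shows a reaction energy of -5.5 kcal/mol at B3LYP-D3(BJ)/def2-SVP in the gas phase, in electronic energy, between the minima at the two ends of the path.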